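We have this on the board: `CC(=O)[C:1](C)=[N+:4]=[N-:8].C[C:3]#[C:6]c1ccco1>>CC(=O)[C@@:1]1(C)[N:4]=[N:8][C:6](c2ccco2)=[C:3]1C`. The forecaster reasoned that the acetyl group on C1 would pull electron density away from that carbon, and that N8 would keep its nucleophilic character, though it was probably mistaken about N8, as the nucleophilic end of a diazo compound is the carbon. As drawn, from left to right, this step is a 1,3-dipolar cycloaddition of a diazo compound to an alkyne. Partner A is `CC(=O)[C:1](C)=[N+:4]=[N-:8]`, which bears C1, N4 and N8, and partner B is `C[C:3]#[C:6]c1ccco1`, which bears C3 and C6.

Let us read the drawing slowly. C1 bears a methyl group and an acetyl group, C3 bears a methyl group, and C6 bears the furan ring. Two bonds must form, C1-C3 and N8-C6, and the product contains a ring of five atoms. The triple bond C3-C6 of the alkyne appears as a double bond in that ring, and the double bond C1-N4 appears as a single bond.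

Now we stay with the forecaster a little longer. The forecaster thought that the furan ring would push density onto C3, which it judged the more nucleophilic end of the alkyne. The forecaster expected C1-C3 to be the more developed new bond because, in its picture of the diazo compound, C1 would be electronically demanding. The forecaster expected N8-C6 to be the less developed one because the conjugation of the furan ring at C6 would be only partly disrupted. Its two guessed lengths should differ for those reasons. The forecaster expected an early transition state. From the reluctance of alkynes compared with alkenes and the substituted carbon of the dipole, the forecaster judged what the barrier should be.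

Now we go to the calculation and begin at the saddle point, which has a single imaginary frequency of 429i cm-1. Here the reacting atoms form a ring of five atoms, with the carbonyl of the acetyl group s-trans to the C1-N4 bond, and the path runs in one stage.

We take the contact between the two carbons to begin with. The optimised structure has C1-C3 measuring 2.27 Å at the transition state. The forecast of 2.25 Å for C1-C3 was 0.02 Å too short, which counts as a hit.

Then we cross the ring to the other contact, where we find N8-C6 measuring 2.24 Å. The forecast of 2.45 Å for N8-C6 was 0.21 Å too long.

For comparison we write the finished bonds beside them, with C1-C3 measuring 1.51 Å at the product end of the path and N8-C6 measuring 1.43 Å.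

How far have these bonds come? The charges are IAO charges and the bond orders are of Wiberg's kind, in the IAO basis, at B3LYP-D3(BJ)/def2-SVP. The new contacts stand at C1-C3 with a bond order of 0.29 at the transition state and N8-C6 with a bond order of 0.28. Beside them on the board we write C1-N4 with a bond order of 1.23, C3-C6 with a bond order of 2.35 and N4-N8 with a bond order of 2.29. C1-C3 has covered 29% of the way to its product bond order, and N8-C6 has covered 26% of the way to its product bond order. The two forming bonds have made 28% of their change in bond order on average, and we note a synchronicity of 0.94 at the transition state. The blind forecast that the transition state would be early holds: this is an early transition state.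

Turning to the motion at the saddle point, C1-C3 makes up 59% of the stretching of the two forming bonds in the imaginary mode, and N8-C6 makes up 41% of the stretching of the two forming bonds in the imaginary mode.

Which way does charge go at this point? Partner A has given up 0.08 e of charge at the transition state, and partner B has taken up 0.08 e of charge at the transition state. The frontier orbitals of the two molecules come next on the board. The gap from the HOMO of partner B to the LUMO of partner A at B3LYP-D3(BJ)/def2-SVP, 3.9 eV, is smaller than the gap from the HOMO of partner A to the LUMO of partner B at B3LYP-D3(BJ)/def2-SVP, 5.9 eV.

We are ready for energies, so we fix the convention: the setting, unless another is named: enthalpy, B3LYP-D3(BJ)/def2-TZVP//B3LYP-D3(BJ)/def2-SVP, the gas phase, with a barrier measured from the complex of the two partners. Pulling each molecule into its saddle-point shape has a price. The electronic distortion energy of partner B at B3LYP-D3(BJ)/def2-SVP in the gas phase, 14.3 kcal/mol, is smaller than that of partner A, 19.3 kcal/mol. On the other side of the ledger stands an electronic interaction energy of -19.4 kcal/mol between the two distorted partners at the transition state at B3LYP-D3(BJ)/def2-SVP in the gas phase.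

The step as a whole comes to a -30.1 kcal/mol reaction energy between the minima at the two ends of the path, in enthalpy at B3LYP-D3(BJ)/def2-TZVP//B3LYP-D3(BJ)/def2-SVP in the gas phase. We can also change the surroundings of the molecules. The barrier, counted from the separated molecules, rises by 2.4 kcal/mol on the way from the gas phase into the SMD (solvation model based on density) continuum model of acetonitrile, at B3LYP-D3(BJ)/def2-SVP, in electronic energy. The barrier, counted from the separated molecules, rises by 1.8 kcal/mol on the way from the gas phase into the SMD (solvation model based on density) continuum model of toluene, at B3LYP-D3(BJ)/def2-SVP, in electronic energy.

Now we take the climb from the complex, method by method. With the saddle point and the minima on both sides kept as optimised at B3LYP-D3(BJ)/def2-SVP, the barrier in enthalpy above the complex of the two partners in the gas phase comes to 23.9 kcal/mol at B3LYP-D3(BJ)/def2-SVP, 26.0 kcal/mol at M06-2X/def2-TZVP, 24.5 kcal/mol at ωB97M-V/def2-TZVP, 25.9 kcal/mol at ωB97X-D/6-311+G(d,p) and 24.5 kcal/mol at B3LYP-D3(BJ)/def2-TZVP. The blind forecast of 15.5 kcal/mol for the barrier in enthalpy above the complex of the two partners at B3LYP-D3(BJ)/def2-TZVP//B3LYP-D3(BJ)/def2-SVP in the gas phase was 9.0 kcal/mol too low. For steps of this kind the more reliable ωB97M-V/def2-TZVP puts the reaction energy about 8 kcal/mol lower than B3LYP-D3(BJ)/def2-TZVP does, which would make it about -38 kcal/mol in enthalpy for this step.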